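In `CC(=O)c1ccc([C:4]2([C:2](=[O:6])[N-:9][Br:8])CCC2)cc1>>CC(=O)c1ccc([C:4]2([N:9]=[C:2]=[O:6])CCC2)cc1.[Br-:8]` three bonds have to change: C4-N9 forms, C4-C2 breaks and N9-Br8 breaks. The step drawn here, read from left to right, is a Hofmann rearrangement of an N-haloamide anion to an isocyanate and a halide ion. What can the drawing itself settle, with no number at hand? The anionic nitrogen N9 carries the bromine Br8 and is joined to the carbonyl carbon C2. C4 is a ring carbon that also bears the benzene ring with its acetyl group. The ring of four carbons and the acetyl group appear unchanged on the right-hand side, and the bromine leaves as a halide ion. On the product side C2-N9 rises to a double bond.

The drawing names the bonds and stays silent on the cost. Two things have to be known. How high is the saddle point between these two ends? And what exactly does "the barrier" refer to, when one saddle point can be quoted as several numbers? Start by fixing the convention: unless something else is named, an energy here is an electronic energy at ωB97M-V/def2-TZVP on geometries from B3LYP-D3(BJ)/ma-def2-SVP (with p functions on hydrogen) in a conductor-like polarizable continuum model of water and a barrier is counted from the reactant at its lowest located minimum; the geometries were optimised in that medium too. On that footing the calculation finds a 19.5 kcal/mol barrier in electronic energy above the reactant at its lowest located minimum at ωB97M-V/def2-TZVP//B3LYP-D3(BJ)/ma-def2-SVP (with p functions on hydrogen) in a conductor-like polarizable continuum model of water.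

What happens once vibrations are counted? With zero-point vibration included, the step has a 17.9 kcal/mol barrier in electronic energy with zero-point energy above the reactant at its lowest located minimum at ωB97M-V/def2-TZVP//B3LYP-D3(BJ)/ma-def2-SVP (with p functions on hydrogen) in a conductor-like polarizable continuum model of water. Heat is the next question. The enthalpy of activation is the difference in heat content between the transition state and the reactant at constant pressure. For this step that quantity appears as an 18.2 kcal/mol barrier in enthalpy above the reactant at its lowest located minimum at ωB97M-V/def2-TZVP//B3LYP-D3(BJ)/ma-def2-SVP (with p functions on hydrogen) in a conductor-like polarizable continuum model of water. Is free energy a different matter? The harmonic treatment yields a 17.5 kcal/mol barrier in free energy (harmonic, 1 atm) above the reactant at its lowest located minimum at ωB97M-V/def2-TZVP//B3LYP-D3(BJ)/ma-def2-SVP (with p functions on hydrogen) in a conductor-like polarizable continuum model of water. Does the handling of low modes touch that value? Treating them after Grimme, the step shows a 17.5 kcal/mol barrier in free energy (low modes after Grimme, 1 atm) above the reactant at its lowest located minimum at ωB97M-V/def2-TZVP//B3LYP-D3(BJ)/ma-def2-SVP (with p functions on hydrogen) in a conductor-like polarizable continuum model of water. And the standard state? The harmonic route then gives a 17.5 kcal/mol barrier in free energy (harmonic, 1 M) above the reactant at its lowest located minimum at ωB97M-V/def2-TZVP//B3LYP-D3(BJ)/ma-def2-SVP (with p functions on hydrogen) in a conductor-like polarizable continuum model of water, and the route after Grimme gives a 17.5 kcal/mol barrier in free energy (low modes after Grimme, 1 M) above the reactant at its lowest located minimum at ωB97M-V/def2-TZVP//B3LYP-D3(BJ)/ma-def2-SVP (with p functions on hydrogen) in a conductor-like polarizable continuum model of water.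

Now hold the geometries and change the level: which values appear? Side by side, on the geometries optimised at B3LYP-D3(BJ)/ma-def2-SVP (with p functions on hydrogen), the saddle point's and those of the minima on both sides, the barrier in electronic energy above the reactant at its lowest located minimum in a conductor-like polarizable continuum model of water comes to 14.0 kcal/mol at B3LYP-D3(BJ)/ma-def2-SVP (with p functions on hydrogen), 18.6 kcal/mol at M06-2X/def2-TZVP, 19.0 kcal/mol at ωB97X-D/def2-TZVP and 19.5 kcal/mol at ωB97M-V/def2-TZVP.

The medium remains to be questioned. Going from the gas phase to a conductor-like polarizable continuum model of dichloromethane at B3LYP-D3(BJ)/ma-def2-SVP (with p functions on hydrogen), both on the geometries optimised in a conductor-like polarizable continuum model of water, in electronic energy, lowers the barrier, counted from the reactant at its lowest located minimum, by 2.8 kcal/mol. A second continuum answers in its turn: going from the gas phase to a conductor-like polarizable continuum model of acetonitrile at B3LYP-D3(BJ)/ma-def2-SVP (with p functions on hydrogen), both on the geometries optimised in a conductor-like polarizable continuum model of water, in electronic energy, lowers the barrier, counted from the reactant at its lowest located minimum, by 3.5 kcal/mol. For the third, going from the gas phase to a conductor-like polarizable continuum model of water at B3LYP-D3(BJ)/ma-def2-SVP (with p functions on hydrogen), both on the geometries optimised in a conductor-like polarizable continuum model of water, in electronic energy, lowers the barrier, counted from the reactant at its lowest located minimum, by 3.6 kcal/mol.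

Where does the step lead? The step has a reaction energy of -40.6 kcal/mol in electronic energy between the minima at the two ends of the path at ωB97M-V/def2-TZVP//B3LYP-D3(BJ)/ma-def2-SVP (with p functions on hydrogen) in a conductor-like polarizable continuum model of water. The path has a reaction energy of -43.0 kcal/mol in electronic energy between the minima at the two ends of the path at B3LYP-D3(BJ)/ma-def2-SVP (with p functions on hydrogen) in a conductor-like polarizable continuum model of water.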